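In `C1CC1[N+:5](=[CH2:2])[O-:3].C[C:7]#[C:4]c1cccc(F)c1>>C[C:7]1=[C:4](c2cccc(F)c2)[O:3][N:5](C2CC2)[CH2:2]1`, the first molecule carries a cyclopropyl group on the positively charged nitrogen N5, and N5 also bears the negatively charged oxygen O3 and the methylene end C2. The second molecule is an alkyne: its carbon C7 bears a methyl group, and its carbon C4 bears a fluorophenyl ring with the fluorine meta to the alkyne. Two bonds form, C2-C7 and O3-C4, and they close a ring of five atoms: C2, N5, O3, C4 and C7.

The step drawn here, read from left to right, is a 1,3-dipolar cycloaddition of a nitrone to an alkyne.

From the structures, an alkyne would be expected to react less readily than an alkene, because its linear triple bond must bend. The forecaster reasoned that substituents on both alkyne carbons would slow the addition further. The forecaster expected a barrier somewhat above that of the corresponding addition to a terminal alkene. The forecaster reasoned that the reaction should run strongly downhill because two pi bonds are exchanged for two sigma bonds. It expected the aryl ring to stay conjugated with the double bond left in the product.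

How high is the climb, and what does the word barrier mean for it? For what follows, unless the sentence names something else, read every energy as electronic energy at ωB97M-V/def2-TZVP on geometries from B3LYP-D3(BJ)/def2-SVP in the gas phase and every barrier as measured from the separated molecules. The calculation yields a barrier of 15.2 kcal/mol at ωB97M-V/def2-TZVP//B3LYP-D3(BJ)/def2-SVP in the gas phase, in electronic energy, above the separated molecules. For the height of this climb, the blind forecast of 15.5 kcal/mol for the barrier in electronic energy above the separated molecules at ωB97M-V/def2-TZVP//B3LYP-D3(BJ)/def2-SVP in the gas phase proved 0.3 kcal/mol too high, which counts as a hit.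

Next in line is zero-point energy, whose inclusion leaves a barrier of 16.2 kcal/mol at ωB97M-V/def2-TZVP//B3LYP-D3(BJ)/def2-SVP in the gas phase, in electronic energy with zero-point energy, above the separated molecules. Enthalpy comes next, with a barrier of 15.8 kcal/mol at ωB97M-V/def2-TZVP//B3LYP-D3(BJ)/def2-SVP in the gas phase, in enthalpy, above the separated molecules. Free energy then brings a barrier of 30.0 kcal/mol at ωB97M-V/def2-TZVP//B3LYP-D3(BJ)/def2-SVP in the gas phase, in free energy (harmonic, 1 atm), above the separated molecules.

The treatment of low modes after Grimme gives each vibration an entropy between that of a harmonic oscillator and that of a free rotor, the softer the vibration the closer to the rotor, while zero-point energy and enthalpy stay harmonic. That treatment yields a barrier of 30.4 kcal/mol at ωB97M-V/def2-TZVP//B3LYP-D3(BJ)/def2-SVP in the gas phase, in free energy (low modes after Grimme, 1 atm), above the separated molecules. The final variation concerns the standard state, where the harmonic treatment yields a barrier of 28.1 kcal/mol at ωB97M-V/def2-TZVP//B3LYP-D3(BJ)/def2-SVP in the gas phase, in free energy (harmonic, 1 M), above the separated molecules. The low-mode treatment on that standard state yields a barrier of 28.5 kcal/mol at ωB97M-V/def2-TZVP//B3LYP-D3(BJ)/def2-SVP in the gas phase, in free energy (low modes after Grimme, 1 M), above the separated molecules.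

Where does the step lead? The path closes with a -40.5 kcal/mol reaction energy at ωB97M-V/def2-TZVP//B3LYP-D3(BJ)/def2-SVP in the gas phase, in electronic energy, between the minima at the two ends of the path. The two minima also show a -36.8 kcal/mol reaction energy at B3LYP-D3(BJ)/def2-SVP in the gas phase, in electronic energy, between the minima at the two ends of the path. The separate molecules show a -49.1 kcal/mol reaction energy at ωB97M-V/def2-TZVP//B3LYP-D3(BJ)/def2-SVP in the gas phase, in electronic energy, between the separate, relaxed molecules of the two sides. The blind forecast of -41.0 kcal/mol for the reaction energy in electronic energy between the separate, relaxed molecules of the two sides at ωB97M-V/def2-TZVP//B3LYP-D3(BJ)/def2-SVP in the gas phase proved 8.1 kcal/mol too high.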